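`[H]/N=[CH:9]/[O:8]/[C:6](NO)=[CH:3]/C`

Four atoms make up the ring in which the bonds change at the saddle point: C3, C6, O8 and C9. The starting material `[H]/N=[CH:9]/[O:8]/[C:6](NO)=[CH:3]/C` carries the imine carbon C9 on oxygen O8, and O8 sits on C6, which is double-bonded to C3. C6 also holds the hydroxylamino group, and C3 holds a methyl group. In the product `[H]/N=[CH:9]/[CH:3](C)[C:6](NO)=[O:8]` the imine carbon has moved from oxygen to carbon. C3-C9 forms and C9-O8 breaks. C6-O8 rises to a double bond, and C3-C6 drops to a single bond. What was an enol-type ether ends as a carbonyl compound with the imine group on the neighbouring carbon, all in the same step.

The saddle point and the minima on both sides of it were optimised at B3LYP-D3(BJ)/def2-SVP, and the other levels are single points on those structures. A word on how the energies are quoted: barriers are counted from the minimum at the reactant end of the path; unless something else is named they are given in electronic energy, in the gas phase, at B3LYP-D3(BJ)/def2-SVP.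

As someone who reads such barriers in papers and has to judge them, I want to know two things. How far does the number for this shift of C9 depend on the level named beside it? And how high is the barrier itself?

The shifts come before the barriers. With the dispersion correction left out of the name and the basis set kept, set against B3LYP-D3(BJ)/def2-SVP, B3LYP/def2-SVP//B3LYP-D3(BJ)/def2-SVP moves the barrier, counted from the minimum at the reactant end of the path, by 0.4 kcal/mol, which counts as about the same, both in electronic energy in the gas phase.

Next comes the level with another functional and another basis set in its name. Here, set against B3LYP-D3(BJ)/def2-SVP, ωB97M-V/def2-TZVP//B3LYP-D3(BJ)/def2-SVP raises the barrier, counted from the minimum at the reactant end of the path, by 1.6 kcal/mol, both in electronic energy in the gas phase.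

Now the barriers themselves, in that order of levels: keeping the structures of the saddle point and of the minima on both sides as B3LYP-D3(BJ)/def2-SVP gave them, the barrier in electronic energy above the minimum at the reactant end of the path in the gas phase is 45.8 kcal/mol at B3LYP-D3(BJ)/def2-SVP, 46.1 kcal/mol at B3LYP/def2-SVP and 47.4 kcal/mol at ωB97M-V/def2-TZVP.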